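The question: when the diene `C=CC=C` adds to the dienophile `C/N=C/C1CCC1`, what separates the exo path from the endo path, and which barrier comes out lower?

Start with the drawing. The diene `[CH2:4]=[CH:5][CH:9]=[CH2:1]` is an open chain of four carbons: C4 and C1 are its two methylene ends, and C5 and C9 are its two inner carbons. Only hydrogens sit on these four atoms. In the dienophile `C/[N:7]=[CH:8]/C1CCC1` the double bond joins N7 to C8. N7 bears a methyl group, C8 bears one hydrogen and a cyclobutyl ring, and the double bond is drawn trans.

The reaction as drawn is `[CH2:4]=[CH:5][CH:9]=[CH2:1].C/[N:7]=[CH:8]/C1CCC1>>C[N:7]1[CH2:1][CH:9]=[CH:5][CH2:4][C@H:8]1C1CCC1`. Two bonds form, C4-C8 and C1-N7, and a ring of six atoms closes. C5-C9 rises to a double bond, while C4-C5, C9-C1 and C8-N7 each drop to a single bond. In the product, N7 is bonded to its methyl group, to C1 and to C8, and C8 is bonded to N7, to C4, to the cyclobutyl ring and to a hydrogen. C8 is therefore a stereocentre.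

Both paths make these same bonds, and the fork lies in their names. The exo path leads to `C[N:7]1[CH2:1][CH:9]=[CH:5][CH2:4][C@H:8]1C1CCC1` and the endo path to `C[N:7]1[CH2:1][CH:9]=[CH:5][CH2:4][C@@H:8]1C1CCC1`, two drawings that are mirror images; the hand drawn is arbitrary, as each path gives both enantiomers.

The forecaster reasoned that a dienophile with only a methyl group and a cyclobutyl ring would offer the endo arrangement no stabilising overlap with the diene's inner carbons. The forecaster judged that size alone would separate the two paths. The forecaster argued that a cyclobutyl ring would be larger than a methyl group, and that tucking it towards the diene in the endo arrangement would bring more repulsion. The forecaster thought that nothing would repay that repulsion. The forecaster expected that the exo path would have the lower barrier. The forecaster reasoned that rotation of the cyclobutyl ring would relieve part of the repulsion, and that a gap should still remain.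

What follows is electronic energy at ωB97M-V/def2-TZVP on geometries from B3LYP-D3(BJ)/def2-SVP in the gas phase, with each barrier counted from the separated molecules, wherever nothing else is named. On the order of the two barriers, the blind forecast that the exo path would have the lower barrier holds: the barrier in electronic energy above the separated molecules at ωB97M-V/def2-TZVP//B3LYP-D3(BJ)/def2-SVP in the gas phase on the endo path, 25.7 kcal/mol, is higher than that on the exo path, 23.4 kcal/mol. The blind forecast of 1.5 kcal/mol for the gap by which the exo path would lie below the other, both barriers taken in electronic energy above the separated molecules at ωB97M-V/def2-TZVP//B3LYP-D3(BJ)/def2-SVP in the gas phase, came out 0.8 kcal/mol too small, which counts as a hit.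

Set directly side by side, the barrier in electronic energy above the separated molecules at ωB97M-V/def2-TZVP//B3LYP-D3(BJ)/def2-SVP in the gas phase of the endo path lies 2.3 kcal/mol above that of the exo path. The exo path is favoured over the endo path, of the paths computed. A second pair of barriers comes with the geometries themselves: the barrier in electronic energy above the separated molecules at B3LYP-D3(BJ)/def2-SVP in the gas phase on the exo path, 18.0 kcal/mol, is lower than that on the endo path, 20.0 kcal/mol.

What of the far ends of the two paths? The reaction energy in electronic energy between the separate, relaxed molecules of the two sides at ωB97M-V/def2-TZVP//B3LYP-D3(BJ)/def2-SVP in the gas phase on the exo path, -32.7 kcal/mol, and that on the endo path, -32.7 kcal/mol, are about the same.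

The search for a difference now moves to the two transition states, and to the bonds and atoms that take part in the reaction. The bond orders are of Wiberg's kind, in the IAO basis and the charges are IAO charges, at B3LYP-D3(BJ)/def2-SVP. The two paths are about the same in the share of its change in bond order that C1-N7 has made and the charge on C1, all at the transition state.

Attention moves to the other new bond, C4-C8. C4-C8 has covered 26% of the way to its product bond order at the exo transition state, and at the exo transition state, C1-N7 is further along than C4-C8. Turning to the endo path, C4-C8 has covered 36% of the way to its product bond order at the endo transition state.

The atoms of the old carbon-nitrogen double bond come next, beginning with the carbon that bears the cyclobutyl ring: the charge on C8 at the exo transition state, 0.00 e, is more negative than that at the endo transition state, 0.03 e. Its neighbour in that bond carries the methyl group: the charge on N7 at the exo transition state, -0.20 e, is more positive than that at the endo transition state, -0.25 e. At the diene end of the new bond, the calculation has -0.34 e on C4 at the exo transition state and -0.32 e on C4 at the endo transition state.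

Does the share of its change in bond order that C4-C8 has made at the transition state go along with the barrier in this pair?

In this pair the lower barrier in electronic energy above the separated molecules at ωB97M-V/def2-TZVP//B3LYP-D3(BJ)/def2-SVP in the gas phase goes with the smaller share of its change in bond order that C4-C8 has made at the transition state.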